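`C[C:3]1=[N+:5]([O-:7])CCC1.c1cc(C[C:2]#[CH:1])co1`

Start with the bonds that have to be made: C3-C2 and O7-C1, two new single bonds between two molecules that stand apart on the left of the arrow. Now read the reaction as drawn: `C[C:3]1=[N+:5]([O-:7])CCC1.c1cc(C[C:2]#[CH:1])co1>>C[C@@:3]12CCC[N:5]1[O:7][CH:1]=[C:2]2Cc1ccoc1`.

The first molecule is a five-membered ring holding three methylene groups. In that ring C3 carries a methyl group and is double-bonded to N5, which bears the positive charge; O7 is attached to N5 and bears the negative charge. The second molecule has a triple bond between C2 and C1. C1 is the end carbon and carries a hydrogen, and C2 carries a methylene group that leads on to a five-membered ring with one oxygen in it.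

What about bonds to be broken? No bond breaks outright in the drawing: C3-N5 drops to a single bond, and C2-C1 goes from a triple to a double bond. The right-hand side holds two fused five-membered rings. The bond they share is C3-N5. C1 keeps its hydrogen and now carries O7.

The step drawn here, read from left to right, is a 1,3-dipolar cycloaddition of a nitrone to an alkyne.

You have three things to find out on the way: where the transition state lies, how high it stands, and how the two new bonds share out the change. Walk along the path from the reactant end. Here the level is B3LYP-D3(BJ)/def2-SVP in the gas phase, energies are told in electronic energy and a barrier is measured from the complex of the two partners, save where something else is named. The bond orders are of Wiberg's kind, in the IAO basis and the charges are IAO charges.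

Look at the atom pairs C3, C2 and O7, C1. 3% into the stretch of the path in which the bonds change, the electronic energy at B3LYP-D3(BJ)/def2-SVP in the gas phase stands at 9.0 kcal/mol above the complex of the two partners; C3-C2 is 2.68 Å long (bond order 0.05), O7-C1 is 2.40 Å long (0.08).

Where does the transition state lie? The transition state is reached at 42% of the stretch of the path in which the bonds change. And how high does it stand? The calculation puts the saddle point at a barrier of 19.3 kcal/mol in electronic energy above the complex of the two partners at B3LYP-D3(BJ)/def2-SVP in the gas phase. Beside that stands a barrier of 22.0 kcal/mol in electronic energy above the complex of the two partners at ωB97M-V/def2-TZVP//B3LYP-D3(BJ)/def2-SVP in the gas phase.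

How far have the forming bonds come by then? At the transition state the two forming bonds stand, on average, at 33% of their change in bond order; under 40% counts as early and over 60% as late, so it is early; the per cent of the stretch measures something else, the place on the way.

Do C3-C2 and O7-C1 change together or one after the other? Along the path C3-C2 and O7-C1 change together. Along the path the bonds change in one stage. At what place on the path does each bond reach the midpoint of its change? C3-C2 is half changed at 54% of the stretch of the path in which the bonds change, and O7-C1 is half changed at 55% of that stretch.

Now cross the saddle point and look again at the atom pairs C3, C2 and O7, C1. 51% into the stretch of the path in which the bonds change, the electronic energy at B3LYP-D3(BJ)/def2-SVP in the gas phase stands at 18.1 kcal/mol above the complex of the two partners; C3-C2 is 2.14 Å long (bond order 0.44), O7-C1 is 1.93 Å long (0.48).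

From the point at 51% of that stretch the energy has 52.3 kcal/mol yet to fall to the minimum at the product end of the path. For the step as drawn, the calculation finds a reaction energy of -34.2 kcal/mol in electronic energy between the minima at the two ends of the path at B3LYP-D3(BJ)/def2-SVP in the gas phase.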